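I begin with the forecaster's position. The forecaster had no number of the calculation. It could see the structures, the bonds that change, the level and the medium. Here is what it saw: `CO[C:2]1=[CH:5][CH:7]=[CH:3][C@@H:8]1[SiH:1](C)C>>CO[C:2]1=[CH:8][C@@H:3]([SiH:1](C)C)[CH:7]=[CH:5]1`.

As drawn, from left to right, this step is a [1,5]-sigmatropic shift of a silyl group around a cyclopentadiene ring.

I read the drawing myself. The ring has five carbons. C2 carries the methoxy group. C8 carries the silyl group and one hydrogen, and it sits between C2 and C3. In the reactant the double bonds are C2-C5 and C3-C7. Si1-C8 breaks and Si1-C3 forms. C8-C2 rises to a double bond, and so does C7-C5. C3-C7 drops to a single bond, and so does C5-C2.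

Now the forecaster's reasoning. It argued that silicon would tolerate a bridging situation, partly bonded to both carbons at once. It pictured the silyl unit poised over the ring and bonded roughly equally to C8 and C3. The forecaster concluded that such bridging should make the barrier low. It reasoned that the methoxy group would stay conjugated on both sides of the step. The forecaster judged that the step should be near thermoneutral. A step like that should have a nearly symmetric transition state, essentially central. The forecaster expected Si1-C3 and Si1-C8 to be stretched well beyond a normal silicon-carbon single bond, with the forming bond marginally the longer.

I turn to the energies. Energies are given in electronic energy at ωB97M-V/def2-TZVP//B3LYP-D3(BJ)/def2-SVP in the gas phase, unless something else is named, and a barrier is counted from the reactant at its lowest located minimum. The two sides of the step come out with a reaction energy of 0.4 kcal/mol in electronic energy between the separate, relaxed molecules of the two sides at ωB97M-V/def2-TZVP//B3LYP-D3(BJ)/def2-SVP in the gas phase. For the climb, the calculation gives a 16.6 kcal/mol barrier in electronic energy above the reactant at its lowest located minimum at ωB97M-V/def2-TZVP//B3LYP-D3(BJ)/def2-SVP in the gas phase. The blind forecast of 13.0 kcal/mol for the barrier in electronic energy above the reactant at its lowest located minimum at ωB97M-V/def2-TZVP//B3LYP-D3(BJ)/def2-SVP in the gas phase was 3.6 kcal/mol too low.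

Next I look at the saddle point. It carries a single imaginary frequency of 326i cm-1. Of the stretching of the two forming and breaking bonds in the imaginary mode, Si1-C3 makes up 58%.

I take the departing silicon bond now. The reactant gives me Si1-C8 measuring 1.93 Å at the reactant end of the path. The saddle point has Si1-C8 measuring 2.15 Å at the transition state. The forecast of 2.28 Å for Si1-C8 was 0.13 Å too long, which counts as a hit.

Then the new bond. In the optimised saddle structure I find Si1-C3 measuring 2.18 Å. The forecast of 2.32 Å for Si1-C3 was 0.14 Å too long, which counts as a hit. The path ends with Si1-C3 measuring 1.92 Å at the product end of the path. Si1-C3 at the transition state, 2.18 Å, and Si1-C8, 2.15 Å, are about the same.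

What happens to the charge and the bonding on the way? Charges are IAO charges and bond orders are Wiberg bond orders in the IAO basis, at B3LYP-D3(BJ)/def2-SVP. Si1 shows a charge of 0.97 e on Si1 at the reactant end of the path, then a charge of 0.99 e on Si1 at the transition state. C8 shows a charge of -0.39 e on C8 at the reactant end of the path, then a charge of -0.32 e on C8 at the transition state. C3 shows a charge of -0.19 e on C3 at the reactant end of the path, then a charge of -0.26 e on C3 at the transition state.

I go around the ring next. The saddle point has a bond order of 1.28 for C8-C2 and a bond order of 1.43 for C7-C5. Beside these stand a bond order of 1.37 for C3-C7 and a bond order of 1.38 for C5-C2.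

How far have the two silicon bonds come? The saddle point has a bond order of 0.39 for Si1-C3 and a bond order of 0.43 for Si1-C8. Si1-C3 has made 48% of its change in bond order. Si1-C8 has made 47% of its change in bond order. On average the two forming and breaking bonds stand at 47% of their change in bond order. Along the path the bonds change in one stage. The calculation reports a synchronicity of 0.99 at the transition state. The blind forecast that the transition state would be central holds: this is a central transition state.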